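As drawn, the diazo compound `COC(=O)[CH:7]=[N+:8]=[N-:5]` carries a methyl ester group and a hydrogen on C7, which is doubly bonded to N8; N8 bears the formal positive charge and the terminal N5 the formal negative charge. The alkyne `CS[C:3]#[C:6]C` carries a methylthio group on C3 and a methyl group on C6. The reaction as drawn is `COC(=O)[CH:7]=[N+:8]=[N-:5].CS[C:3]#[C:6]C>>COC(=O)[C@@H:7]1[N:8]=[N:5][C:3](SC)=[C:6]1C`. As drawn, from left to right, this step is a 1,3-dipolar cycloaddition of a diazo compound to an alkyne. Two bonds form: C7-C6 joins the ester-bearing carbon to the methyl-bearing alkyne carbon, and N5-C3 joins the terminal nitrogen to the sulfur-bearing alkyne carbon. C7-N8 drops to a single bond, and the triple bond C6-C3 drops to a double bond. The product `COC(=O)[C@@H:7]1[N:8]=[N:5][C:3](SC)=[C:6]1C` is a ring of five atoms in which N8 and N5 carry no formal charge. In that ring C7 is a stereocentre, bonded to N8, C6, the ester carbon and a hydrogen. The structures are the gas-phase ones throughout, and a solvent model is laid on them in single-point calculations; a barrier is counted from the separated molecules; one level serves throughout, B3LYP-D3(BJ)/def2-SVP, and the energies are electronic. From the gas phase to a conductor-like polarizable continuum model of toluene this step's barrier goes from 15.0 kcal/mol to 16.0 kcal/mol, and the shift is +1.0 kcal/mol. Looking at all 739 counted steps of this class, the median of the shifts is +1.0 kcal/mol, and +0.1 kcal/mol to +1.7 kcal/mol is the span of eight in ten; this step, itself not counted, lies within that span. With a further step of the class in view, the class's rule gives that step's barrier in the conductor-like model of toluene as the one in the gas phase plus 1.0 kcal/mol; the margin that goes with the estimate is 0.9 kcal/mol (so far does the span reach from its median); what the margin covers is the shift's spread among the counted steps, not a model's error; with 0.9 kcal/mol of margin on 1.0 kcal/mol, eight cases of ten share the sign of the shift, while its size runs from +0.1 kcal/mol to +1.7 kcal/mol: which way is settled, how far is not. For the step at hand, 15.0 kcal/mol plus 1.0 kcal/mol gives 16.0 kcal/mol, the very value computed in the conductor-like model of toluene, to the tenth; without the 1.0 kcal/mol of the rule the gap is 1.0 kcal/mol.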